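`[NH:2]=[NH+:6][NH-:3].[CH:1]#[CH:5]`

The ring of atoms in which the bonds change has five members at the saddle point, N2, N6, N3, C5 and C1, and they come from the two molecules of this reaction: `[NH:2]=[NH+:6][NH-:3].[CH:1]#[CH:5]>>[NH:2]1[NH:6][NH:3][CH:5]=[CH:1]1`. As drawn, from left to right, this step is a 1,3-dipolar cycloaddition of an azimine to an alkyne.

Take the left side of the arrow as a chemist reads it. The azimine `[NH:2]=[NH+:6][NH-:3]` is an open chain of three nitrogens, with N2 at one end, N6 in the middle and N3 at the other end. N2 is joined to N6 by a double bond, and N6 is joined to N3 by a single bond. N6 carries the formal positive charge and N3 the formal negative charge, so the molecule as a whole is neutral. The alkyne `[CH:1]#[CH:5]` is plain acetylene, with C1 and C5 joined by a triple bond.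

The right side of the arrow is the closed ring `[CH:5]1=[CH:1][NH:2][NH:6][NH:3]1`, with no formal charges left on it. Walk round it and you go from N2 to N6, from N6 to N3, from N3 to C5, from C5 to C1, and from C1 back to N2.

Now the bookkeeping. Two bonds form, N2-C1 and N3-C5, and each ties one end of the nitrogen chain to one carbon of the alkyne. N2-N6 drops to a single bond. C1-C5 drops to a double bond. Nothing leaves: every atom of the two starting molecules ends up in the product, and no hydrogen changes its place.

As for what the reacting atoms carry, the answer is short. N2, N6, N3, C5 and C1 each bear one hydrogen and nothing else. There is no alkyl group, no aryl group and no ester on either partner, and no group stands next to the reacting atoms, so the whole step is these five atoms and their five hydrogens. The two nitrogen ends differ as drawn only in their bonds and their charge, and the two alkyne carbons are alike.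

How far have N2-C1 and N3-C5 come at the saddle point?

At B3LYP-D3(BJ)/def2-SVP in the gas phase: electronic energies, counted from the complex of the two partners; a bond's progress is the share made of its change in Wiberg bond order between the path's two ends. This step's barrier is 15.8 kcal/mol and its reaction energy -48.4 kcal/mol. The saddle point has N2-C1 at 2.15 Å (bond order 0.37) and N3-C5 at 2.15 Å (bond order 0.37). On the mean the two forming bonds have come 34% of their way at the saddle point; the 158 steps of its class computed alike show a median of 30%, eight of ten between 28% and 32%: this step lies over the upper end of that span. Of these steps the half with a reaction energy of -51.5 kcal/mol or under has its saddle points at a median of 29%, the other half at 30%: within a point of each other: in this class the two halves do not part; this step is of the less downhill half. Three classes computed alike, in the order of their median reaction energies, each with that median and with the median of how far the bonds have come at its saddle points: this step's class, 158 steps: -51.5 kcal/mol, 30%; a six-electron ring closure of a dienylketene to a cyclohexa-2,4-dienone, 94 steps: -28.2 kcal/mol, 28%; an electrocyclic ring opening of a cyclobutenone to a vinylketene, 632 steps: -1.5 kcal/mol, 59%. Eight of ten or more of the steps of this step's class keep within 2 points of its median; allow for as much on a next step of the class.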